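The bonds to make and break are read off `CC(C)O[CH2:4][CH2:2][S@@:3](C)=[O:5]>>CC(C)O[CH:4]=[CH2:2].C[S:3][OH:5]`: H4-O5 forms, H4-C4 breaks, C2-S3 breaks, S3-O5 drops to a single bond, and C4-C2 rises to a double bond. The step drawn here, read from left to right, is a sulfoxide syn elimination. The reactant is one open-chain molecule with no ring anywhere. S3 is the sulfoxide sulfur: it carries a methyl group, O5 and the chain carbon C2, and the drawing marks it as a stereocentre. From S3 the chain runs through C2 to C4, and C4 carries an ether oxygen with an isopropyl group on it. C2 and C4 are both methylene carbons, each with two hydrogens, and H4 is one of the pair on C4. The other hydrogen on C4 and both hydrogens on C2 appear on the same carbons in the product. Read along the bonds, C4, C2, S3 and O5 stand in an unbranched row, with H4 on C4 at one end of it and O5 at the other. H4 moves from C4 to O5, the oxygen on the same sulfur that gives up C2. The methyl group on S3 and the isopropyl group on the ether oxygen lie outside the list of changing bonds. One molecule goes in and two come out. The new double bond between C4 and C2 makes an isopropyl vinyl ether, in which C2 bears no sulfur. The other product is a sulfenic acid, with S3 bearing its methyl group and O5, and O5 bearing the former H4.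

Both barriers are electronic energies in the gas phase, counted from the reactant at its lowest located minimum, on geometries from B3LYP-D3(BJ)/def2-SVP. +12.8 kcal/mol: by so much this step's barrier moves from B3LYP-D3(BJ)/def2-SVP, 27.3 kcal/mol, to ωB97M-V/def2-TZVP, 40.1 kcal/mol. For that change the class's median is +12.1 kcal/mol over 62 steps computed alike; eight of ten lie between +10.2 kcal/mol and +13.9 kcal/mol; this step lies inside that span. A next step of this class computed alike: its barrier at B3LYP-D3(BJ)/def2-SVP plus the class's median, give or take 1.9 kcal/mol, is what to expect at ωB97M-V/def2-TZVP: it held in eight of ten or more of these steps. For this step the sum is 39.4 kcal/mol and the barrier at ωB97M-V/def2-TZVP 40.1 kcal/mol: 0.7 kcal/mol apart, within the allowance; with nothing added the two barriers lie 12.8 kcal/mol apart; this step is one of the 62 steps counted.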